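How far along its path does the saddle point of this step lie, and does the step go with its class?

Let us begin at the reactant end of the path, before any bond has started to change. The reaction as drawn is `COC(=O)[C@@:4]12[CH:2]=[CH:11][C@@H:6]([C:3](=O)[O:10]1)[C:9](C(C)=O)=[CH:8]2>>COC(=O)[c:4]1[cH:2][cH:11][cH:6][c:9](C(C)=O)[cH:8]1.O=[C:3]=[O:10]`. The step drawn here, read from left to right, is a retro-Diels-Alder loss of carbon dioxide from the bicyclic adduct of a 2-pyrone and an alkyne.

Take the reactant, `COC(=O)[C@@:4]12[CH:2]=[CH:11][C@@H:6]([C:3](=O)[O:10]1)[C:9](C(C)=O)=[CH:8]2`, atom by atom. Its two bridgeheads are C4 and C6, and three bridges of two atoms each run between them. One bridge is C2 and C11, joined by a double bond, with C2 attached to C4 and C11 attached to C6. The second is C8 and C9, also joined by a double bond, with C8 attached to C4 and C9 attached to C6. The third is O10 and C3. O10 is attached to C4, C3 is attached to C6, and C3 carries a carbonyl oxygen, so this bridge is a lactone link.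

Now look at what the reacting atoms bear. C4 has no hydrogen: it carries the methyl ester group, attached through that group's carbonyl carbon, and its other neighbours are O10, C2 and C8. C6 carries a hydrogen, and its other neighbours are C3, C11 and C9. C9, next to C6, carries the acetyl group. C8, between C9 and C4, carries a hydrogen, and so do C2 and C11.

Two bonds break, and they are the two that tie the third bridge to the bridgeheads: C6-C3 breaks and C4-O10 breaks. No bond between new partners forms in this step. What leaves is the carbon dioxide `O=[C:3]=[O:10]`, built from C3, O10 and the carbonyl oxygen on C3. In it, O10-C3 rises to a double bond.

What stays behind is the six-carbon ring C4, C2, C11, C6, C9, C8, which the reactant already holds. In the other product, `COC(=O)[c:4]1[cH:2][cH:11][cH:6][c:9](C(C)=O)[cH:8]1`, this is a benzene ring. C6-C11, C6-C9, C2-C4 and C4-C8, drawn single in the reactant, are bonds of that benzene ring, and so are C11-C2 and C9-C8, drawn double in the reactant. The ester group remains on C4 and the acetyl group on C9, so the two groups stand on the ring with C8 between them.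

At B3LYP-D3(BJ)/def2-SVP in the gas phase: electronic energies, counted from the minimum at the reactant end of the path; a bond's progress is the share made of its change in Wiberg bond order between the path's two ends. This step's barrier is 13.3 kcal/mol and its reaction energy -60.4 kcal/mol. At the saddle point C6-C3 measures 1.72 Å (bond order 0.68) and C4-O10 measures 1.91 Å (bond order 0.46). 37%: so far, on the mean, the two breaking bonds have come at the saddle point; over 372 steps of the class, computed alike, the median is 39%, and the middle eight tenths run from 36% to 41%: this step lies at the lower edge of that span, within a point of its end. These steps split at their median reaction energy, -53.4 kcal/mol: the more downhill half has its saddle points at a median of 39%, the other half at 39%: within a point of each other: in this class the two halves do not part; this step is of the more downhill half. Three classes, computed alike and ordered by their median reaction energies, each with that median and, behind it, the median of how far the bonds have come at its saddle points: this step's own class, 372 steps: -53.4 kcal/mol, 39%; 198 steps of the kind a transfer of two hydrogens from formic acid to a carbonyl group, drawn as one step: -17.6 kcal/mol, 42%; 78 steps of the kind a [2,3]-sigmatropic rearrangement of a propargylic sulfenate to an allenyl sulfoxide: +4.1 kcal/mol, 50%. Of every 100 steps of this step's class 0 have the bond in C6-C3's place further along at the saddle point, 83 the one in C4-O10's place, and in 17 the two are level or no call can be made; in this step C4-O10 is the further along. On a next step of this step's class allow for 3 points to either side of the class's median: eight of ten or more of its steps lie within that. On the same geometries the more reliable ωB97M-V/def2-TZVP gives this step a barrier of 19.1 kcal/mol and a reaction energy of -53.2 kcal/mol. At ωB97M-V/def2-TZVP the median reaction energy for this step's class would be about -48 kcal/mol in place of -53.4 kcal/mol. At ωB97M-V/def2-TZVP the median reaction energy for the [2,3]-sigmatropic rearrangement of a propargylic sulfenate to an allenyl sulfoxide would be about -4 kcal/mol in place of +4.1 kcal/mol, so over half of the steps counted for it are downhill, not uphill.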